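`[RhH2+:6]<-1<-2(<-[OH:7]C)(<-[P:2](C)(CC[P:3]1(C)C)C)<-[CH2:5]=[CH:4]2c1n(OCC=C)c2c(ccc(c2)OC)[n:8]1`

The organic partner is a benzimidazole whose ring carbon between the nitrogens carries a vinyl group, and that vinyl group sits side-on on Rh6 through C4 and C5. One ring nitrogen bears an allyloxy group, and the benzene ring bears a methoxy group. The complex and its change are drawn here: `[RhH2+:6]<-1<-2(<-[OH:7]C)(<-[P:2](C)(CC[P:3]1(C)C)C)<-[CH2:5]=[CH:4]2c1n(OCC=C)c2c(ccc(c2)OC)[n:8]1>>[RhH+:6]<-1(<-[OH:7]C)([C@H:4]([CH3:5])c2[n:8]c3ccc(cc3n2OCC=C)OC)<-[P:2](CC[P:3]1(C)C)(C)C`. An arrow shows a ligand atom that lends electrons to the metal, and arrows from neighbouring carbons stand together for one side-on hold. The step is a hydride shift from a cationic rhodium dihydride to the end carbon of a bound alkene. At the start Rh6 bears bis(dimethylphosphino)ethane and methanol, and the whole carries a single positive charge overall, with no counterion. The alkene starts lined up with the bond from Rh6 to H6, so no turn is in the barrier. C5-H6 forms, and Rh6-H6 and Rh6-C5 pass into an agostic contact. In the end structure, C4 carries the benzimidazole, a methyl group and Rh6, while N8 stays off the metal. A neural network potential named OrbMol v2 supplied the structures and energies.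

The forecaster, who had the drawing, the kind of step and a note on the starting form and no number, began from a crowded, electron-rich rhodium centre whose strong phosphine donors loosened the metal-hydrogen bond and made H6 mobile, while the cationic charge kept the alkene electrophilic enough to accept it. With the alkene already in line, it judged that little reorganisation was needed and looked for a low barrier. It sent H6 to the terminal carbon C5, which was unhindered and easy to reach, and left the metal on C4, where the neighbouring electron-withdrawing aromatic ring would stabilise the developing carbanion-like alkyl. It saw the bulky ring with its allyloxy group crowding the metal, and insertion relieving part of that crowding. Trading a metal-hydrogen bond and the alkene's hold for a carbon-hydrogen bond and a metal-alkyl bond looked downhill, yet the product was unsaturated, with N8 not on the metal, so it allowed only a modest gain, part of it recovered by a weak agostic contact from the new methyl group. It placed the saddle point early, with Rh6-H6 stretched only slightly while H6 already bent toward C5.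

What did the calculation give for this step? OrbMol v2 was fitted to ωB97M-V/def2-TZVPD, and a small network taught at that level on like steps corrected its electronic energies. Zero-point energy is left out of the electronic energies, and a hydrogen moves in this step. Barriers start from the first minimum, in gas-phase electronic energy. The calculation places a saddle point 3.6 kcal/mol above the start. One initial conformer underlies the barrier. The guess for the barrier, 7.0 kcal/mol, turned out 3.4 kcal/mol too high. The second minimum sits 2.4 kcal/mol below the first, and the guess for end minus start, -6.0 kcal/mol, was 3.6 kcal/mol too low.

The geometries come next, beginning with the moving hydrogen. At the start Rh6-H6 is 1.58 Å, at the transition state 1.63 Å, at the end 1.90 Å, and the guess of 1.68 Å for Rh6-H6 at the transition state proved 0.05 Å too long. At the start Rh6-C5 is 2.23 Å, at the transition state 2.23 Å, at the end 2.35 Å. C5-H6 is 1.17 Å at the end, and the saddle-point length of C5-H6 is left out, as the method fixes it less well. At the end H6 and C5 are held by Rh6 in an agostic contact that is not drawn. The remaining contacts complete the answer. Rh6-C4 goes from 2.17 Å in the transition structure to 2.08 Å at the end, and C4-C5 is 1.42 Å in the transition structure, against 1.39 Å at the start and 1.50 Å at the end. Rh6-P2 runs from 2.37 Å at the start to 2.32 Å at the transition state and to 2.22 Å at the end, while Rh6-P3 measures 2.29 Å in the transition state, against 2.26 Å at the start and 2.33 Å at the end. The distance H7···N8 keeps the value 1.7 Å from start to end. One arrangement of the ligands was computed. The other steps of the cycle were left out.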